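Bonds to make and break in `c1n[cH:8][n:5][n:6][cH:2]1.C[C:4]#[C:9]Br>>C[c:4]1[cH:8]nc[cH:2][c:9]1Br.[N:6]#[N:5]`: C2-C9 and C8-C4 form, C2-N6 and N5-C8 break. The step drawn here, read from left to right, is a Diels-Alder reaction of a triazine or pyridazine with an alkyne in which dinitrogen leaves in the same kinetic step. From the saddle point the path followed at this level leads down to the aromatic ring and dinitrogen and passes the bicyclic adduct's geometry without stopping at a minimum. Partner A is `c1[cH:2][n:6][n:5][cH:8]n1`, which bears C2, N5, N6 and C8, and partner B is `C[C:4]#[C:9]Br`, which bears C4 and C9.

Look at the drawing first. Partner A is a six-membered ring with three nitrogens, and N5 and N6 are neighbours. C2 and C8 each carry a hydrogen and stand at the two ends of the chain of C2, N6, N5 and C8. C2 has a ring carbon as its other neighbour, C8 the third nitrogen. Partner B has a methyl group on C4 and a bromine on C9. In the product ring C4 is joined to C8 and C9 to C2, so the methyl group and the bromine end up on neighbouring ring carbons, and N5 and N6 leave as dinitrogen. Open questions: do the two ends of the alkyne attach evenly, given that they carry different groups? Do the two ring bonds go at the pace of the new bonds, or do they wait? How does the electron traffic between the partners run?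

Now the saddle point. The optimised structure has a single imaginary frequency of 453i cm-1 and C2-C9 at 2.18 Å and C8-C4 at 2.24 Å and C2-N6 at 1.38 Å and N5-C8 at 1.38 Å at the transition state. Those two ring bonds began at a C2-N6 distance of 1.33 Å at the reactant end of the path and an N5-C8 distance of 1.33 Å.

Charges are IAO charges and bond orders are Wiberg bond orders in the IAO basis, at B3LYP-D3(BJ)/def2-SVP. Which of the two new bonds has come further? At the transition state, C2-C9 and C8-C4 are about equally far along. In numbers, C2-C9 has covered 24% of the way to its product bond order at the transition state, and C8-C4 has covered 22% of the way to its product bond order. And the ring bonds? C2-N6 has covered 15% of the way to its product bond order, and N5-C8 has covered 15% of the way to its product bond order. Over the whole path, along the path C2-C9 and C8-C4 change together, and along the path C2-N6 and N5-C8 change together. Between the two sets of bonds, along the path C2-C9 changes before C2-N6. The path runs in two stages through a single transition state, with no minimum between them. The four forming and breaking bonds have made 19% of their change in bond order on average at the transition state, and the saddle point is early. The bond changes come with a synchronicity of 0.86 at the transition state.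

Which bonds carry the motion across the saddle? Of the stretching of the four forming and breaking bonds in the imaginary mode, C2-C9 makes up 54%, and of the stretching of the four forming and breaking bonds in the imaginary mode, C8-C4 makes up 44%.

Which frontier pairing lies closer for the electron traffic? The gap from the HOMO of partner A to the LUMO of partner B at B3LYP-D3(BJ)/def2-SVP, 7.0 eV, is larger than the gap from the HOMO of partner B to the LUMO of partner A at B3LYP-D3(BJ)/def2-SVP, 4.6 eV.

Next, the climb. What follows is electronic energy with zero-point energy at ωB97M-V/def2-TZVP on geometries from B3LYP-D3(BJ)/def2-SVP in the gas phase, with each barrier counted from the complex of the two partners, wherever nothing else is named. In the calculation, on the geometries optimised at B3LYP-D3(BJ)/def2-SVP, the saddle point's and those of the minima on both sides, the barrier in electronic energy with zero-point energy above the complex of the two partners in the gas phase comes to 28.0 kcal/mol at B3LYP-D3(BJ)/def2-SVP, 30.5 kcal/mol at M06-2X/def2-TZVP, 25.5 kcal/mol at PBE0-D3(BJ)/def2-TZVP, 32.0 kcal/mol at ωB97X-D/def2-SVP and 30.0 kcal/mol at ωB97M-V/def2-TZVP. Now the surrounding medium: at B3LYP-D3(BJ)/def2-SVP, in electronic energy, the SMD (solvation model based on density) continuum model of acetonitrile in place of the gas phase raises the barrier, counted from the separated molecules, by 2.1 kcal/mol.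

Where does the step end? It closes with a -103.0 kcal/mol reaction energy between the minima at the two ends of the path, in electronic energy with zero-point energy at ωB97M-V/def2-TZVP//B3LYP-D3(BJ)/def2-SVP in the gas phase.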